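`C[CH:7]=[N+:3]=[N-:4].c1coc([C:6]#[CH:5])n1>>C[C@H:7]1[N:3]=[N:4][C:6](c2ncco2)=[CH:5]1`

`CC(=O)[CH:7]=[N+:3]=[N-:4].c1coc([C:6]#[CH:5])n1>>CC(=O)[C@@H:7]1[N:3]=[N:4][C:6](c2ncco2)=[CH:5]1`

Read from left to right, both reactions drawn here are of one class: each is a 1,3-dipolar cycloaddition of a diazo compound to an alkyne.

Both reactions share the alkyne, whose triple bond joins C5, which carries a hydrogen, to C6, which carries an oxazole ring through the ring carbon between its oxygen and its nitrogen. Both also share the diazo unit, a chain of C7, N3 and N4 with a formal positive charge on N3 and a formal negative charge on N4. In the methyl member the diazo compound is diazoethane; in the acetyl member it is diazoacetone. In both members two new bonds are drawn, C7-C5 and N4-C6, and no bond breaks outright. C7-N3 drops to a single bond, and C5-C6 drops to a double bond. The group that is changed stands on C7, an atom that gains a bond: the methyl member has a methyl group there, the acetyl member an acetyl group attached through its carbonyl carbon. C7 keeps one hydrogen in each member. Each product is a ring of five atoms, C7, N3, N4, C6 and C5, with a nitrogen-nitrogen double bond and a carbon-carbon double bond. C7 is now a saturated ring carbon bearing the changed group, and the oxazole ring stays on C6.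

The geometries come from the gas phase for both media; gaps of 1.0 kcal/mol or less are left uncalled; either member's barrier starts from the separated molecules; all barriers here are electronic energies from one level, B3LYP-D3(BJ)/def2-SVP. In the gas phase one finds a barrier of 8.3 kcal/mol for the methyl member and of 13.2 kcal/mol for the acetyl member, a gap of 4.9 kcal/mol with the methyl member as the lower. The methyl member comes to a barrier of 7.9 kcal/mol in a conductor-like polarizable continuum model of toluene, the acetyl member to one of 14.2 kcal/mol: the methyl member has the lower barrier, by 6.3 kcal/mol. The change from the gas phase to the conductor-like model of toluene moves the methyl member's barrier by -0.4 kcal/mol and the acetyl member's by +1.0 kcal/mol; with its sign, as the acetyl member's barrier less the methyl member's, the gap reads +4.9 kcal/mol and then +6.3 kcal/mol: a move of 1.4 kcal/mol. Taking the counted pairs of the class together, 326 pairs of 312 reactions, barriers move by 0.9 kcal/mol in the median, gaps by 0.3 kcal/mol, each taken without its sign; in eight of ten pairs the gap moves by 0.7 kcal/mol at most; 225 of the pairs have a gap that is called in the gas phase: in the conductor-like model of toluene the order is kept in 211 of these, turned round in none and too close to call in 14; this pair is among those counted. Where a further pair of the class comes in, take the gap in the gas phase as the estimate of the gap in the conductor-like model of toluene, usually to within 0.7 kcal/mol; against a gap's 0.3 kcal/mol, a barrier's own median move is 0.9 kcal/mol: twice as much or more; none of these numbers says how accurate the continuum model is. For this pair the gap's move is 1.4 kcal/mol: beyond the 0.7 kcal/mol that covers eight cases of ten; the pair's order holds: the methyl member has the lower barrier in the gas phase and in the conductor-like model of toluene.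

How often such an estimate holds was counted on some computed cases of the class; for further cases it may hold less often.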